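In `Cl[C:3]1=[CH:4]C[CH:1]=[CH:5]1.C/[N:9]=[CH:8]/c1cccc(Cl)c1>>C[N:9]1[C@H:4]2C[C@H:1]([CH:5]=[C:3]2Cl)[C@@H:8]1c1cccc(Cl)c1`, the chlorine sits on C3, and C3 stands right next to C4, one of the two ring carbons that must take a new bond. The other ring carbon, C1, bears a hydrogen and no other group, and C4 and C1 are tied to each other through the ring methylene. On the partner, C8 bears a chlorophenyl ring, with its chlorine in the meta position, and N9 bears a methyl group.

As drawn, from left to right, this step is a hetero-Diels-Alder reaction of a diene with a heterodienophile.

Two bonds form: C1-C8 and C4-N9. C5-C3 rises to a double bond. C1-C5 drops to a single bond. C3-C4 drops to a single bond. C8-N9 drops to a single bond as well.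

The saddle point and the minima on both sides were optimised at B3LYP-D3(BJ)/def2-SVP, and every other level here is a single point on those structures. At the saddle point the reacting atoms form a ring of six atoms, and the shape is endo. What does it cost to reach that point? How far does the number differ from one level to another?

The level is B3LYP-D3(BJ)/def2-SVP in the gas phase, the energies are given in electronic energy and a barrier is counted from the separated molecules, unless something else is named.

Now the shifts, level by level, in order of the basis sets. To open the series, with B3LYP-D3(BJ)/def2-SVP as the reference, M06-2X/6-31G(d)//B3LYP-D3(BJ)/def2-SVP gives a barrier, counted from the separated molecules, that is 2.2 kcal/mol higher, in electronic energy in the gas phase. Next in the series, with B3LYP-D3(BJ)/def2-SVP as the reference, M06-2X/6-311+G(d,p)//B3LYP-D3(BJ)/def2-SVP gives a barrier, counted from the separated molecules, that is 3.2 kcal/mol higher, in electronic energy in the gas phase. At the end of the series, with B3LYP-D3(BJ)/def2-SVP as the reference, M06-2X/def2-TZVP//B3LYP-D3(BJ)/def2-SVP gives a barrier, counted from the separated molecules, that is 5.7 kcal/mol higher, in electronic energy in the gas phase. Last in the round comes a level from outside that series: with B3LYP-D3(BJ)/def2-SVP as the reference, PBE0-D3(BJ)/def2-TZVP//B3LYP-D3(BJ)/def2-SVP moves the barrier, counted from the separated molecules, by no more than 1.0 kcal/mol, in electronic energy in the gas phase: the two values count as about the same.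

What height stands behind each of those shifts? The calculation gives the step a 20.0 kcal/mol barrier above the separated molecules, in electronic energy at B3LYP-D3(BJ)/def2-SVP in the gas phase. The computed series opens with a 22.2 kcal/mol barrier above the separated molecules, in electronic energy at M06-2X/6-31G(d)//B3LYP-D3(BJ)/def2-SVP in the gas phase. Its second level has a 23.2 kcal/mol barrier above the separated molecules, in electronic energy at M06-2X/6-311+G(d,p)//B3LYP-D3(BJ)/def2-SVP in the gas phase. Its third level has a 25.7 kcal/mol barrier above the separated molecules, in electronic energy at M06-2X/def2-TZVP//B3LYP-D3(BJ)/def2-SVP in the gas phase. The round closes with a 21.0 kcal/mol barrier above the separated molecules, in electronic energy at PBE0-D3(BJ)/def2-TZVP//B3LYP-D3(BJ)/def2-SVP in the gas phase.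

Now the product side: what separates the two ends of the step? The reference level has a reaction energy of -14.1 kcal/mol between the separate, relaxed molecules of the two sides, in electronic energy at B3LYP-D3(BJ)/def2-SVP in the gas phase. The series opens with a reaction energy of -18.2 kcal/mol between the separate, relaxed molecules of the two sides, in electronic energy at M06-2X/6-31G(d)//B3LYP-D3(BJ)/def2-SVP in the gas phase. Its second level has a reaction energy of -15.5 kcal/mol between the separate, relaxed molecules of the two sides, in electronic energy at M06-2X/6-311+G(d,p)//B3LYP-D3(BJ)/def2-SVP in the gas phase. Its third level has a reaction energy of -12.9 kcal/mol between the separate, relaxed molecules of the two sides, in electronic energy at M06-2X/def2-TZVP//B3LYP-D3(BJ)/def2-SVP in the gas phase. The round closes with a reaction energy of -17.2 kcal/mol between the separate, relaxed molecules of the two sides, in electronic energy at PBE0-D3(BJ)/def2-TZVP//B3LYP-D3(BJ)/def2-SVP in the gas phase.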